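Student: How does the five-membered ring in `CC1=C(N)C(=O)C(=O)N1` contract to a three-membered one, and where along the way does the energy peak?

Start with what the drawing shows. In the labelled reactant `C[C:8]1=[C:5](N)[C:7](=O)[C:1](=O)N1` the ring holds five atoms: the ring nitrogen, C1, C7, C5 and C8. C1 and C7 are neighbouring carbonyl carbons. C1 is also bonded to the ring nitrogen. C5 carries an amino group and is double-bonded to C8. C8 carries a methyl group and is bonded to the ring nitrogen as well. In the product `C[C@@:8]1([C:5](N)=[C:7]=O)N[C:1]1=O` a ring of three atoms remains: the nitrogen, C1 and C8, which now has four single bonds. C5 and C7 hang outside the ring as a chain ending in oxygen. To get there, C1-C8 forms and C1-C7 breaks. On the drawing C7-C5 rises to a double bond and C5-C8 drops to a single bond. The four reacting atoms C1, C7, C5 and C8 make up a ring of four atoms at the transition state.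

What would one expect from the structures alone? The forecaster reasoned that the product is much less stable than the reactant, so the transition state should lie close to the product side. The forecaster thought the link between the two carbonyl carbons to be the weak one, so it expected this bond to stretch at the start and the new bond to shorten only toward the end. The forecaster argued that the migrating carbon stays tied to the ring nitrogen throughout, so no intermediate should appear and the path should be a single sweep. The forecaster judged that the barrier should be that of a skeletal rearrangement of a closed-shell molecule.

Now walk the path. Two conventions come in here: unless something else is named, an energy here is an electronic energy at B3LYP-D3(BJ)/def2-SVP in the gas phase, and a barrier is counted from the minimum at the reactant end of the path. Also, by bond order is meant the Wiberg bond order in the IAO basis, by charge the IAO charge.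

Look at the two bonds around C1 near the reactant end of the stretch: 5% into the stretch of the path in which the bonds change, the electronic energy at B3LYP-D3(BJ)/def2-SVP in the gas phase stands at 37.4 kcal/mol above the minimum at the reactant end of the path; C1-C8 is 2.13 Å long (bond order 0.05), C1-C7 is 1.70 Å long (0.79).

Next, keep your eye on the same two distances and on the energy at the top of the profile: 63% into that stretch the energy stands at 81.9 kcal/mol; C1-C8 is 1.78 Å long (bond order 0.51), C1-C7 is 2.21 Å long (0.24).

Where each bond passes its midpoint is also given by the calculation: C1-C7 reaches half of its change at 48% of the stretch of the path in which the bonds change, and C1-C8 reaches half of its change at 58% of that stretch. On the sequence: the blind forecast that C1-C7 would change before C1-C8 along the path has the numbers leaning in its favour: they put C1-C7 ahead, though not by enough on every measure for a firm call.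

On the location of the top: the forecast that the transition state would be late holds: judged by how far the bond changes have come, the transition state is late.

On the form of the profile: the forecast that the path would run in one stage holds: the path has a single stage.

That leaves the height. For the climb the calculation gives a barrier in electronic energy above the minimum at the reactant end of the path at B3LYP-D3(BJ)/def2-SVP in the gas phase that comes to 81.9 kcal/mol. The calculation also gives a barrier in electronic energy above the minimum at the reactant end of the path at ωB97M-V/def2-TZVP//B3LYP-D3(BJ)/def2-SVP in the gas phase that comes to 81.7 kcal/mol. On the height: the blind forecast of 50.0 kcal/mol for the barrier in electronic energy above the minimum at the reactant end of the path at B3LYP-D3(BJ)/def2-SVP in the gas phase was 31.9 kcal/mol too low.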